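`CC(N(C)N)[CH:8](C)[OH:4]`

Three bonds carry this reaction: H4-H8 forms, while C8-H8 breaks and O4-H4 breaks. The starting molecule is `CC(O)C(C)N(C)N`, written with labels as `CC(N(C)N)[CH:8](C)[OH:4]`. In it the carbon C8 holds a methyl group, the hydrogen H8, the hydroxyl oxygen O4 and the neighbouring carbon that bears the hydrazine nitrogen. H4 is the hydrogen on O4. The products are the ketone `C[C:8](=[O:4])C(C)N(C)N` and dihydrogen `[H][H]`. The bond C8-O4, drawn single in the alcohol, rises to a double bond in the ketone. The two departing hydrogens stand on atoms that are bonded to each other, so the reacting atoms H4, O4, C8 and H8 close a ring of four atoms at the transition state.

Several things are open. How high is the barrier of such an elimination? Where on the path does the transition state lie? How far has each of the three bonds come when the top is reached? Does the path pass through any resting place between alcohol and ketone?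

Two conventions are needed for the walk along the path. For the energies, barriers are counted from the minimum at the reactant end of the path; unless something else is named they are given in electronic energy, in the gas phase, at B3LYP-D3(BJ)/def2-SVP. For the bonds, the bond orders are of Wiberg's kind, in the IAO basis and the charges are IAO charges.

On the way up, the quantities to watch are the distance between the two hydrogens and the lengths of the bonds that still hold them to carbon and oxygen. 25% into the stretch of the path in which the bonds change, the electronic energy at B3LYP-D3(BJ)/def2-SVP in the gas phase stands at 67.4 kcal/mol above the minimum at the reactant end of the path; H4-H8 is 1.25 Å long (bond order 0.07), C8-H8 is 1.39 Å long (0.70), O4-H4 is 1.13 Å long (0.56).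

The next matter is the top of the path and its place. According to the calculation, the transition state lies at 47% of the stretch of the path in which the bonds change, and judged by how far the bond changes have come, the transition state is central. The summit of the path amounts to an 84.0 kcal/mol barrier in electronic energy above the minimum at the reactant end of the path at B3LYP-D3(BJ)/def2-SVP in the gas phase. A single-point energy on the same geometry yields an 86.8 kcal/mol barrier in electronic energy above the minimum at the reactant end of the path at ωB97M-V/def2-TZVP//B3LYP-D3(BJ)/def2-SVP in the gas phase.

How do the three bonds compare at this geometry? For the carbon side, at the transition state, H4-H8 is less advanced than C8-H8. For the oxygen side, at the transition state, H4-H8 is less advanced than O4-H4. Each bond also has a midpoint of its own on the path: O4-H4 reaches half of its change at 33% of the stretch of the path in which the bonds change, C8-H8 reaches half of its change at 41% of that stretch, and H4-H8 reaches half of its change at 61% of that stretch.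

As for a resting place on the way, the path has a single stage.

Beyond the top, the thing to look at is the pair of hydrogens as a molecule of its own, and what still ties it to C8 and O4. 75% into the stretch of the path in which the bonds change, the electronic energy at B3LYP-D3(BJ)/def2-SVP in the gas phase stands at 66.4 kcal/mol above the minimum at the reactant end of the path; H4-H8 is 0.80 Å long (bond order 0.68), C8-H8 is 1.70 Å long (0.08), O4-H4 is 1.64 Å long (0.02).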